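The forecaster could see the drawn structures, the bonds that change, the level and the medium; it could see no number from the calculation. Here is the scheme it had in front of it: `[CH2:8]=[N+:9]=[N-:1].FC(F)(F)c1cccc(C[C:2]#[CH:6])c1>>FC(F)(F)c1cccc(C[C:2]2=[CH:6][N:1]=[N:9][CH2:8]2)c1`.

As drawn, from left to right, this step is a 1,3-dipolar cycloaddition of a diazo compound to an alkyne.

Partner A is `[CH2:8]=[N+:9]=[N-:1]`, which bears N1, C8 and N9, and partner B is `[CH:6]#[C:2]Cc1cccc(C(F)(F)F)c1`, which bears C2 and C6.

Reading the drawing atom by atom, C8 is the methylene end of partner A, N9 is its central nitrogen and N1 its terminal nitrogen. On partner B, C2 is the inner alkyne carbon and carries a methylene group tied to the benzene ring with the trifluoromethyl group. C6 is the terminal alkyne carbon and bears one hydrogen. Two bonds form, C8-C2 and N1-C6. The product holds a five-membered ring made of C2, C6, N1, N9 and C8, with a double bond between C2 and C6 and another between N1 and N9.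

From there the forecaster reasoned about the height of the barrier. The forecaster judged that the benzyl group on C2 had no conjugation with the triple bond. It thought the trifluoromethylphenyl ring too remote to change much beyond a small inductive pull. The forecaster concluded that this alkyne was a close relative of a plain terminal alkyne. With no strong withdrawing group on it, the barrier should be that of partner A adding to a simple alkyne.

For the two new bonds, the forecaster reasoned that C8 was the more nucleophilic end of partner A and that C2 was the more electrophilic alkyne carbon. It expected C8-C2 to be the shorter of the two at the transition state.

On the look of the transition state, the forecaster argued that forming two new bonds and a ring should make the step strongly exothermic. It expected the transition state to lie early on the path, with both forming bonds still long.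

Now to the calculation, starting with the geometry at the top of the pass. How long are the two new contacts there?

The optimised saddle point has C8-C2 at 2.23 Å at the transition state.

The forecast of 2.22 Å for C8-C2 was 0.01 Å too short, which counts as a hit.

On the nitrogen side, the same structure has N1-C6 at 2.33 Å.

The forecast of 2.42 Å for N1-C6 was 0.09 Å too long, which counts as a hit.

For scale, the calculation also has C8-C2 at 1.49 Å at the product end of the path and N1-C6 at 1.43 Å.

Charges are IAO charges and bond orders are Wiberg bond orders in the IAO basis, at B3LYP-D3(BJ)/def2-SVP.

How far have the bonds come, then? The saddle point carries a bond order of 0.32 for C8-C2 at the transition state and a bond order of 0.26 for N1-C6. Of the bonds already present, the structure keeps a bond order of 1.32 for C8-N9, a bond order of 2.56 for C2-C6 and a bond order of 2.30 for N9-N1. C8-C2 stands at 31% of its change in bond order, and N1-C6 stands at 24% of its change in bond order. Along the path the bonds change in one stage, with a synchronicity of 0.87 at the transition state. The two forming bonds have made 27% of their change in bond order on average at the transition state.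

The blind forecast that the transition state would be early holds: this is an early transition state.

Charge moves between the two molecules as well. Partner A has given up 0.10 e of charge at the transition state, and partner B has taken up 0.10 e of charge at the transition state.

Then the energy, which is what a synthetic chemist asks about in the end. One convention covers what comes next: the setting, unless another is named: electronic energy, ωB97M-V/def2-TZVP//B3LYP-D3(BJ)/def2-SVP, the gas phase, with a barrier measured from the separated molecules.

What does it cost to bring the two molecules into the shape they have at the pass? The price on partner A's side is 17.1 kcal/mol of electronic energy to distort partner A into its transition-state shape at B3LYP-D3(BJ)/def2-SVP in the gas phase. On partner B's side the price is 10.7 kcal/mol of electronic energy to distort partner B into its transition-state shape at B3LYP-D3(BJ)/def2-SVP in the gas phase. Against these stands an electronic interaction energy of -14.5 kcal/mol between the two distorted partners at the transition state at B3LYP-D3(BJ)/def2-SVP in the gas phase.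

Over the whole step the calculation has a reaction energy of -56.5 kcal/mol at ωB97M-V/def2-TZVP//B3LYP-D3(BJ)/def2-SVP in the gas phase, in electronic energy, between the separate, relaxed molecules of the two sides.

The medium gets a check too. At B3LYP-D3(BJ)/def2-SVP, in electronic energy, a conductor-like polarizable continuum model of acetonitrile in place of the gas phase raises the barrier, counted from the separated molecules, by 1.6 kcal/mol. At B3LYP-D3(BJ)/def2-SVP, in electronic energy, the SMD (solvation model based on density) continuum model of toluene in place of the gas phase moves the barrier, counted from the separated molecules, by 0.3 kcal/mol: the two values count as about the same.

That leaves the question the forecaster started from: how high is the pass? In the calculation, the barrier in electronic energy above the separated molecules in the gas phase, always with the saddle point and the minima on both sides as optimised at B3LYP-D3(BJ)/def2-SVP, comes to 13.2 kcal/mol at B3LYP-D3(BJ)/def2-SVP, 18.3 kcal/mol at M06-2X/def2-TZVP, 14.1 kcal/mol at PBE0-D3(BJ)/def2-TZVP, 16.1 kcal/mol at ωB97X-D/def2-SVP and 16.7 kcal/mol at ωB97M-V/def2-TZVP.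

The blind forecast of 17.0 kcal/mol for the barrier in electronic energy above the separated molecules at ωB97M-V/def2-TZVP//B3LYP-D3(BJ)/def2-SVP in the gas phase was 0.3 kcal/mol too high, which counts as a hit.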